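`N[C:4](N)=[N:1][CH2:9][CH:8]=O`

Two amino groups sit on C4, a double bond joins C4 to N1, and N1 carries the methylene carbon C9, which in turn carries the aldehyde carbon C8: `N[C:4](N)=[N:1][CH2:9][CH:8]=O>>N[C:4](N)([N:1]=[CH2:9])[CH:8]=O`. A class here gathers steps in which the same bonds change; in this step a carbon-carbon bond forms, a carbon-carbon bond breaks, a carbon-nitrogen single bond becomes a double bond and a carbon-nitrogen double bond becomes a single bond; its fellow members are steps that start from one molecule, from two public data sets, recomputed here. The class takes in which changing bonds share an atom and leaves out all else in a structure; in size the members go up to 10 non-hydrogen atoms.

The reactant is a guanidine with an aldehyde group on the methylene carbon of its one nitrogen substituent. C4 has three nitrogens on it and no hydrogen. C9 holds two hydrogens, and C8 holds one hydrogen and the carbonyl oxygen. The molecule is an open chain, with no ring as drawn, and both structures are neutral as drawn. C4-C8 is the new bond, and C9-C8 breaks. C9-N1 rises to a double bond, and C4-N1 drops to a single bond. At the saddle point the reacting atoms C4, N1, C9 and C8 form a ring of four atoms. The product has a new carbon-carbon bond at C4, which now bears two amino groups, N1 and the aldehyde group, and a new double bond from N1 to C9, which is now a methylene end.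

In this class one molecule passes through the saddle point; its barriers here are measured from the minimum at the reactant end of the path, at B3LYP-D3(BJ)/def2-SVP, on that level's own geometries and harmonic frequencies, the gas ideal at 1 atm, 298.15 K. The Gibbs free energy of activation is the electronic barrier plus the changes in zero-point energy and thermal enthalpy, plus the entropy term, which is minus the temperature times the change in entropy. This step's barrier is 79.4 kcal/mol in electronic energy and 76.1 kcal/mol in free energy: a correction of -3.3 kcal/mol. By itself the entropy term is -0.1 kcal/mol: on one molecule's way to the saddle point, translation and nearly all rotation stay as they were. 139 steps of the class are counted: their median correction is -2.2 kcal/mol, and four of five run from -4.0 kcal/mol to -0.6 kcal/mol; this step's correction lies inside that range. To estimate a further step of this class, take 2.2 kcal/mol off its electronic barrier and expect to be within 1.8 kcal/mol, as for at least four in five counted steps. Applied here the rule yields 77.2 kcal/mol, the calculation 76.1 kcal/mol; that leaves 1.1 kcal/mol, which is inside the margin.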